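The question is which bonds change in the step `Cc1c(O)cc2c(c1O)C(=O)O[C@H](C[OH:4])C2.CN(C)c1cc[n+:2]([C:6](C)=O)cc1.CC(C)C(=O)[O-:5]>>Cc1c(O)cc2c(c1O)C(=O)O[C@H](C[O:4][C:6](C)=O)C2.CC(C)C(=O)[OH:5].CN(C)c1cc[n:2]cc1`, what its transition state looks like and how high its barrier is.

In the substrate, O4 is the oxygen of the primary hydroxyl group and carries H4; its methylene carbon is attached to the lactone ring. In the acetyl dimethylaminopyridinium, C6 is the acetyl carbonyl carbon and is bonded to the ring nitrogen N2, which bears the formal positive charge, and the dimethylamino group stands para to N2. In the isobutyrate, O5 is the carboxylate oxygen with the formal negative charge. The drawn products show that O4-C6 and H4-O5 form, while C6-N2 and O4-H4 break. The change drawn is an acyl transfer from an acyl pyridinium ion to an alcohol, with a carboxylate taking the proton. GFN2-xTB yielded the bond orders, of Wiberg's kind.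

The forecaster was shown the drawings, the changing bonds, the method and what was asked, and no number. The forecaster reasoned that the positive ring nitrogen would make C6 highly electrophilic. The forecaster pictured the reactants as a tightly bound ion pair. It reasoned that part of this stabilisation should be given up, because negative charge would move from the delocalised carboxylate towards the more basic forming alkoxide oxygen. The forecaster concluded that this cost should stay limited, since the charges would stay close and the reaction would neutralise them. The forecaster reasoned that O4 would need substantial alkoxide character before bonding to C6, so the proton should be largely transferred. The forecaster judged that a strongly electrophilic C6 would need only a moderately close approach, so O4-C6 should be partly formed but clearly stretched.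

For the bonds that break, the reactant has C6-N2 measuring 1.45 Å in the path's first minimum and an O4-H4 distance of 0.99 Å at the path's start. The saddle point shows O4-C6 measuring 1.97 Å and H4-O5 at 1.19 Å and C6-N2 at 1.53 Å and O4-H4 at 1.23 Å. The bonds that form appear in the product with O4-C6 measuring 1.36 Å in the path's last minimum and an H4-O5 distance of 0.98 Å at the path's product end. The blind guess of 1.70 Å for O4-C6 at the saddle came out 0.27 Å too short. As to the proton, the guess of 1.12 Å for H4-O5 ended up 0.07 Å too short. The saddle point carries O4-C6 with a bond order of 0.32 and H4-O5 with a bond order of 0.45. On the side of the bonds that break, it carries C6-N2 with a bond order of 0.83 and O4-H4 with a bond order of 0.38.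

What remains is the height of the step. Energies are gas-phase electronic energy, measured from the starting minimum; at the start of the path the molecules lie together as one complex. Both energies and geometries rest on a neural network potential named OrbMol v2. The potential was trained to match ωB97M-V/def2-TZVPD. A small network taught on similar steps at the potential's target DFT level corrected each electronic energy. The calculation gives a barrier that comes to 9.4 kcal/mol. The blind forecast of 12.0 kcal/mol for the barrier came out 2.6 kcal/mol too high. For the whole step, the computed balance is a reaction energy that comes to -15.7 kcal/mol between the minima at either end, the products lying together as one complex. A single conformer and arrangement of the partners was followed, and a lower one may exist. The electronic energies include no zero-point energy, and a hydrogen moves in this step. The path ends with the pyridine off the carbon, and a shallow adduct in between cannot be ruled out at the reference level.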